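`CC(C)(C)[C@@H:5]([CH:8]=[CH2:6])[O:4][C:1]#[N:2]`

A tert-butyl group sits on the reacting carbon C5 in `CC(C)(C)[C@@H:5]([CH:8]=[CH2:6])[O:4][C:1]#[N:2]>>CC(C)(C)/[CH:5]=[CH:8]\[CH2:6][N:2]=[C:1]=[O:4]`. The step drawn here, read from left to right, is a [3,3]-sigmatropic rearrangement of an allylic cyanate or thiocyanate to an isocyanate or isothiocyanate. The reactant is an allylic cyanate. C5 bears the tert-butyl group, one hydrogen, the oxygen O4 and the alkene carbon C8, and it is a stereocentre as drawn. C8 bears one hydrogen and is double-bonded to C6, a methylene end with two hydrogens. O4 links C5 to the cyano carbon C1, and C1 is triple-bonded to the terminal nitrogen N2. C1 bears nothing beyond O4 and N2, and N2 bears nothing beyond C1. The reacting atoms are these six: N2, C1, O4, C5, C8 and C6. One molecule is drawn on the left, and one on the right. One bond forms and one bond breaks. N2-C6 forms, joining the nitrogen of the cyano group to the methylene end of the alkene. O4-C5 breaks, detaching the oxygen from the carbon that bears the tert-butyl group. The other four bonds change their order in the same step: C1-O4 rises to a double bond, N2-C1 drops to a double bond, C5-C8 rises to a double bond, and C8-C6 drops to a single bond. No bond of the tert-butyl group changes, and no bond to hydrogen changes. At the saddle point, the reacting atoms form a ring of six atoms. New in the product are an isocyanate group on the methylene carbon C6 and an internal alkene between C5 and C8, drawn cis, with the tert-butyl group on C5 and the stereocentre gone. B3LYP-D3(BJ)/def2-SVP, gas phase, for energies, geometries and harmonic frequencies alike; in this class one molecule passes through the saddle point, and both barriers count from the reactant at its lowest located minimum. The energy that vibrations keep at absolute zero, the zero-point energy, differs between starting point and saddle point: that difference is added. A correction of -0.6 kcal/mol leads from 17.6 kcal/mol in electronic energy to 17.0 kcal/mol with zero-point energy. Over 168 counted reactions of the class: a median of -0.9 kcal/mol, -1.4 kcal/mol to -0.6 kcal/mol for four in five. Taking 0.9 kcal/mol off the electronic barrier of each of these reactions gave the one with zero-point energy to within 0.5 kcal/mol in at least four cases in five: the margin to keep. 17.6 kcal/mol less 0.9 kcal/mol leaves 16.7 kcal/mol; computed: 17.0 kcal/mol; the gap, 0.3 kcal/mol, lies inside the margin.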